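`N#CC[n:2]1[n:4][c:3](-c2ccccc2)[o:9][c:6]1=O`

Which groups sit on and next to the reacting atoms? A cyanomethyl group stands on N2, a phenyl group on C3 and a carbonyl oxygen on C6, in the reaction `N#CC[n:2]1[n:4][c:3](-c2ccccc2)[o:9][c:6]1=O>>N#CC[N-:2][N+:4]#[C:3]c1ccccc1.O=[C:6]=[O:9]`.

The step drawn here, read from left to right, is a loss of carbon dioxide from a 1,3,4-oxadiazol-2(3H)-one to a nitrile imine.

How are these atoms linked in the reactant? Its ring has five atoms, joined in the order N2, N4, C3, O9, C6 and back to N2. N2 has three neighbours: N4, C6 and the methylene carbon of the cyanomethyl group. That methylene carbon carries the cyano group, one carbon away from N2. N4 carries no group of its own, and its two neighbours are N2 and C3. C3 stands between N4 and O9 and bears the phenyl group through a single bond. O9 links C3 to C6. C6 stands between O9 and N2, with the carbonyl oxygen outside the ring. The reactant as drawn carries no formal charge.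

Which bonds are broken? Two of them: C3-O9 breaks, and N2-C6 breaks. These two cuts divide the ring into two fragments. One fragment holds N2, N4 and C3, with the cyanomethyl and phenyl groups still on it. The other holds C6, O9 and the carbonyl oxygen.

What is new in the products? N4-N2 is drawn as a single bond on both sides of the arrow. In the nitrile imine `N#CC[N-:2][N+:4]#[C:3]c1ccccc1`, C3-N4 rises to a triple bond, N4 bears a formal positive charge, and N2 bears a formal negative charge, with N4 and the methylene carbon as its two neighbours. In carbon dioxide `O=[C:6]=[O:9]`, C6-O9 rises to a double bond, and C6 now bears two double bonds to oxygen.

B3LYP-D3(BJ)/def2-SVP for energies, geometries and harmonic frequencies alike, an ideal gas at 298.15 K and 1 atm; in this class one molecule passes through the saddle point, and barriers count from the reactant at its lowest located minimum.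

From electronic to Gibbs free energy a barrier adds three changes: zero-point energy, thermal enthalpy, and entropy times minus the temperature.

51.8 kcal/mol in electronic energy, 47.5 kcal/mol in free energy: a correction of -4.3 kcal/mol.

By itself the entropy term is -1.8 kcal/mol: on one molecule's way to the saddle point, translation and nearly all rotation stay as they were.

Over 83 counted reactions of the class: a median of -5.0 kcal/mol, -5.7 kcal/mol to -4.2 kcal/mol for four in five; here it lies inside that range.

Among these reactions a correction of -5.0 kcal/mol brought the electronic barrier to the one in free energy, within a margin of 0.8 kcal/mol, in at least four cases in five.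

What the median correction gives here, 46.8 kcal/mol, misses the computed 47.5 kcal/mol by 0.7 kcal/mol: inside the margin.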